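Start with the groups at the reacting atoms, and keep the drawing in front of you: `C[N+:5]([C-:9](c1cccc(F)c1)[CH:8]=[CH2:2])=[CH2:6]>>C[N:5]1[C:9](c2cccc(F)c2)=[CH:8][CH2:2][CH2:6]1`. As drawn, from left to right, this step is a 1,5-electrocyclisation of a C-vinyl azomethine ylide.

What sits where on the left side? N5 carries a methyl group and the formal positive charge, and a double bond ties it to C6, a methylene end. C9 carries the formal negative charge and two groups: a phenyl ring with fluorine at a meta position, and a vinyl group made of C8 and C2. C2 is the second methylene end, and you can see that C6 and C2 each hold two hydrogens and no other group. The reactant is neutral overall, with C6, N5, C9, C8 and C2 strung out as an open chain.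

And the right side? The product has no formal charges, and it holds a five-membered ring of one nitrogen and four carbons. What closes that ring? C6-C2 forms, a new bond between the two methylene ends. Is any link between atoms lost? None breaks outright. What you do see is a shift of the double bonds: N5-C6 drops to a single bond, C8-C2 drops to a single bond, and C9-C8 rises to a double bond.

The two levels differ in how the energy is computed, not in the structures: the geometries are those of B3LYP-D3(BJ)/def2-SVP; the energies are electronic, in the gas phase; each reaction energy is taken between the reactant and the product, each at its lowest located minimum. This step's reaction energy reads -38.3 kcal/mol at B3LYP-D3(BJ)/def2-SVP and -46.5 kcal/mol at ωB97M-V/def2-TZVP; that is a shift of -8.2 kcal/mol. Among the 124 steps counted for this class, the shift has a median of -6.4 kcal/mol, eight of ten from -8.1 kcal/mol to -3.9 kcal/mol; among those counted, this step lies under that span. For a further step in this class, the estimate of the reaction energy at ωB97M-V/def2-TZVP is the value at B3LYP-D3(BJ)/def2-SVP less 6.4 kcal/mol, with a margin of 2.5 kcal/mol (how far that span reaches from its median); it is the shift's spread that the margin measures: how near either level comes to the true value is another matter. This step by the rule: -38.3 kcal/mol less 6.4 kcal/mol comes to -44.7 kcal/mol, against -46.5 kcal/mol at ωB97M-V/def2-TZVP, 1.8 kcal/mol away, inside the margin; a step beyond the span's end nearer the median can still lie inside the margin, which is the span's longer side.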